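A ring of five atoms carries the bond changes in `COC(=O)[C:9](C)=[N+:4]=[N-:6].C1COC(C[C:2]#[CH:8])O1>>COC(=O)[C@@:9]1(C)[N:4]=[N:6][C:2](CC2OCCO2)=[CH:8]1`. The step drawn here, read from left to right, is a 1,3-dipolar cycloaddition of a diazo compound to an alkyne. In the diazo partner, C9 bears an ester group and a methyl group, and the chain of C9, N4 and N6 ends at the terminal nitrogen N6. In the alkyne, C2 carries the side chain, which ends in a ring with two oxygen atoms, and C8 carries the hydrogen. Across the arrow, C9-C8 forms and N6-C2 forms, so C9, N4, N6, C2 and C8 close into one ring. C9-N4 drops to a single bond, and C9 ends up as a ring carbon with four different substituents: the ester group, the methyl group, N4 and C8. The triple bond C8-C2 becomes a double bond.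

How high does the saddle point of this step stand? One saddle point carries several values, all of them correct, so two further questions arise: which kind of energy is meant, and where does the count begin? What follows is electronic energy at ωB97M-V/def2-TZVP on geometries from B3LYP-D3(BJ)/def2-SVP in the gas phase, with each barrier counted from the separated molecules, wherever nothing else is named. Under this convention the calculation finds an 18.5 kcal/mol barrier above the separated molecules, in electronic energy at ωB97M-V/def2-TZVP//B3LYP-D3(BJ)/def2-SVP in the gas phase.

Now the kinds of energy, one at a time, from the same zero. With zero-point energy the step shows a 19.2 kcal/mol barrier above the separated molecules, in electronic energy with zero-point energy at ωB97M-V/def2-TZVP//B3LYP-D3(BJ)/def2-SVP in the gas phase. Enthalpy comes next, with an 18.8 kcal/mol barrier above the separated molecules, in enthalpy at ωB97M-V/def2-TZVP//B3LYP-D3(BJ)/def2-SVP in the gas phase. The harmonic treatment of free energy brings a 32.0 kcal/mol barrier above the separated molecules, in free energy (harmonic, 1 atm) at ωB97M-V/def2-TZVP//B3LYP-D3(BJ)/def2-SVP in the gas phase. Treating the low modes after Grimme leads to a 33.2 kcal/mol barrier above the separated molecules, in free energy (low modes after Grimme, 1 atm) at ωB97M-V/def2-TZVP//B3LYP-D3(BJ)/def2-SVP in the gas phase. The standard state of a free energy is the reference concentration at which every dissolved species is counted. On that footing the harmonic treatment arrives at a 30.1 kcal/mol barrier above the separated molecules, in free energy (harmonic, 1 M) at ωB97M-V/def2-TZVP//B3LYP-D3(BJ)/def2-SVP in the gas phase. The low-mode treatment arrives at a 31.4 kcal/mol barrier above the separated molecules, in free energy (low modes after Grimme, 1 M) at ωB97M-V/def2-TZVP//B3LYP-D3(BJ)/def2-SVP in the gas phase.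

Up to this point every count has begun at the separated molecules. Where else can it begin? The two partners also form a complex at the reactant end of the path, and that minimum is a starting point of its own. From there the calculation finds a 24.3 kcal/mol barrier above the complex of the two partners, in electronic energy at ωB97M-V/def2-TZVP//B3LYP-D3(BJ)/def2-SVP in the gas phase. Free energy from the same complex comes to a 26.0 kcal/mol barrier above the complex of the two partners, in free energy (low modes after Grimme, 1 M) at ωB97M-V/def2-TZVP//B3LYP-D3(BJ)/def2-SVP in the gas phase. How far apart do the two zeros lie? Counted from the complex of the two partners the barrier in electronic energy at B3LYP-D3(BJ)/def2-SVP in the gas phase is 8.6 kcal/mol higher than counted from the separated molecules. Keep basis-set superposition in mind: with a double-zeta basis, partners that sit close use each other's basis functions, so the complex and the saddle point both come out a few kcal/mol too low relative to the separated molecules.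

Where does the step lead? The ring product stands at the other end of the path. The step has a reaction energy that comes to -44.3 kcal/mol between the minima at the two ends of the path, in electronic energy at ωB97M-V/def2-TZVP//B3LYP-D3(BJ)/def2-SVP in the gas phase. The path shows a reaction energy that comes to -38.1 kcal/mol between the minima at the two ends of the path, in electronic energy at B3LYP-D3(BJ)/def2-SVP in the gas phase.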